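Notes to self on this step, starting from the drawing. In `C=C/[CH:4]=[N+:7](/C)[O-:8]` a vinyl group sits on C4, and C4 is double-bonded to N7. N7 carries a formal positive charge, a methyl group and O8, and O8 carries the formal negative charge. In `CC/[CH:1]=[CH:5]/C=O` an ethyl group sits on C1 and a formyl group on C5, and C1 and C5 share the double bond.

The step as drawn: `C=C/[CH:4]=[N+:7](/C)[O-:8].CC/[CH:1]=[CH:5]/C=O>>C=C[C@@H:4]1[N:7](C)[O:8][C@H:1](CC)[C@H:5]1C=O`

As drawn, from left to right, this step is a 1,3-dipolar cycloaddition of a nitrone to an alkene.

Two bonds form, C4-C5 and O8-C1. Read along the drawn product `C=C[C@H:4]1[C@H:5](C=O)[C@@H:1](CC)[O:8][N:7]1C`, the ring runs C4, N7, O8, C1, C5 and back to C4, so a five-membered ring closes. C4-N7 drops to a single bond, and so does C5-C1. The formal charges on N7 and O8 are gone in the drawn product. The vinyl group stays on C4, the formyl group on C5, the ethyl group on C1 and the methyl group on N7. The drawn product has stereo marks at C4, C5 and C1. The computed transition state is endo and s-cis, with the formyl group as the reference group, and its reacting atoms form a ring of five.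

A note on conventions: energies are given in electronic energy at B3LYP-D3(BJ)/def2-SVP in the gas phase and a barrier is counted from the complex of the two partners, unless something else is named. For the bonds, by bond order is meant the Wiberg bond order in the IAO basis, by charge the IAO charge.

The pairs to watch on the climb are C4 with C5 and O8 with C1. 24% into the stretch of the path in which the bonds change, the electronic energy at B3LYP-D3(BJ)/def2-SVP in the gas phase stands at 7.6 kcal/mol above the complex of the two partners; C4-C5 is 2.69 Å long (bond order 0.07), O8-C1 is 2.12 Å long (0.22).

Where does the transition state lie? The transition state comes at 54% of the stretch of the path in which the bonds change.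

How high is it? The calculation puts it at a 13.9 kcal/mol barrier above the complex of the two partners, in electronic energy at B3LYP-D3(BJ)/def2-SVP in the gas phase. Beside it stands a 14.2 kcal/mol barrier above the complex of the two partners, in electronic energy at ωB97M-V/def2-TZVP//B3LYP-D3(BJ)/def2-SVP in the gas phase.

How far have the two forming bonds come at that point? At the transition state the two forming bonds stand, on average, at 45% of their change in bond order; under 40% counts as early and over 60% as late, so it is central; the per cent of the stretch measures something else, the place on the way.

Which of the two new bonds has come further there? O8-C1 is further along than C4-C5 at the transition state.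

Do C4-C5 and O8-C1 change together or one after the other? Along the path C4-C5 lags behind O8-C1.

And where along the stretch is each bond half changed? O8-C1 is half changed at 47% of the stretch of the path in which the bonds change, and C4-C5 is half changed at 70% of that stretch.

Then C4 and C5 are the atoms to check, with O8 and C1 beside them. 76% into the stretch of the path in which the bonds change, the electronic energy at B3LYP-D3(BJ)/def2-SVP in the gas phase stands at 9.3 kcal/mol above the complex of the two partners; C4-C5 is 2.08 Å long (bond order 0.54), O8-C1 is 1.55 Å long (0.81).

The path goes on beyond the point at 76% of that stretch: the energy there is still 18.2 kcal/mol above the minimum at the product end of the path. Across the whole step the calculation finds a -8.9 kcal/mol reaction energy between the minima at the two ends of the path, in electronic energy at B3LYP-D3(BJ)/def2-SVP in the gas phase. With the geometries unchanged, a better level, ωB97M-V/def2-TZVP, gives this step a reaction energy of -19.3 kcal/mol.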